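`CC(=O)O[C@:4]1(C)[CH2:9][CH:6]=[N:5]1>>CC(=O)O/[C:4](C)=[N:5]/[CH:6]=[CH2:9]`

`CCO[C@@:4]1(C)[CH2:9][CH:6]=[N:5]1>>CCO/[C:4](C)=[N:5]/[CH:6]=[CH2:9]`

The pair shown is made of two reactions of a single class: from left to right as drawn, a four-electron ring opening of a 1-azetine each time.

One group is swapped between the two structures: the acetoxy member carries an acetoxy group on C4, and the ethoxy member carries an ethoxy group there. On the left-hand side of each reaction stands a four-membered ring of C4, C9, C6 and N5, with a methyl group also on C4. On the right-hand side stands an open chain running C4, N5, C6, C9, and C9 is now a terminal methylene carbon. In both members C9-C4 breaks. N5-C4 rises to a double bond and C9-C6 rises to a double bond, while C6-N5 drops to a single bond. On each side the swapped group is bonded through its oxygen to C4, directly on an atom whose bonds change.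

Right-hand side less left-hand side, taken between the reactant and the product, each at its lowest located minimum: that is either member's reaction energy; lower means more negative or less positive, and a lower member is named only where the two differ by more than 1.0 kcal/mol; what is compared throughout is the reaction energy at B3LYP-D3(BJ)/def2-SVP in the gas phase; the four numbers rest on the structures optimised at B3LYP-D3(BJ)/def2-SVP, on which the harmonic frequencies are computed at the same level; free energy is meant at 298.15 K, with each molecule as an ideal gas at 1 atm.

Taken in electronic energy, the reaction energy is -10.4 kcal/mol in the acetoxy member's case and -20.9 kcal/mol in the ethoxy member's: a difference of 10.5 kcal/mol, and the ethoxy member lies lower.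

In free energy the reaction energy of the acetoxy member is -13.3 kcal/mol and that of the ethoxy member -22.7 kcal/mol; the two differ by 9.4 kcal/mol, with the ethoxy member the lower.

The ethoxy member's reaction energy less the acetoxy member's equals the energy of an exchange on paper, in which the ethoxy member's reaction runs forwards and the acetoxy member's backwards.

On going from electronic energy to free energy the reaction energy of the acetoxy member shifts by -2.9 kcal/mol, the one of the ethoxy member by -1.8 kcal/mol; the difference between the two changes by 1.1 kcal/mol, from -10.5 kcal/mol to -9.4 kcal/mol.

In this class, where 313 pairs of 264 reactions are counted, by size, reaction energies shift by 1.5 kcal/mol in the median and differences change by 0.4 kcal/mol; eight in ten differences change by no more than 1.0 kcal/mol; ranking is possible in electronic energy for 232 pairs: in free energy the ranking comes out the same in 198, opposite in none, too close to call in 34; that count includes this pair.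

On a further pair from this class, the difference in electronic energy is kept as the estimate in free energy, with 1.0 kcal/mol either way covering eight cases out of ten; in 198 of the 232 ranked pairs the lower member stays the same; the 0.4 kcal/mol of a difference compares with 1.5 kcal/mol for a reaction energy on its own: at least double; the accuracy of the harmonic treatment is not what these counts test.

Carried over unchanged, this pair's difference would be off by 1.1 kcal/mol, outside the 1.0 kcal/mol allowed; the ethoxy member stays the lower member, in electronic energy and in free energy.

How often such an estimate holds was counted on some computed cases of the class; for further cases it may hold less often.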